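Start with what you can read off the drawing: `Brc1ccc([CH2:4][OH:9])cc1.[CH2:6]=[O:1]>>Brc1ccc([CH:4]=[O:9])cc1.[OH:1][CH3:6]`. Take the left side piece by piece. In `[OH:9][CH2:4]c1ccc(Br)cc1`, C4 carries H4 and O9, and O9 carries H9. In `[CH2:6]=[O:1]`, C6 is double-bonded to O1 and carries two hydrogens. Which bonds have to change? H4-C6 forms and H4-C4 breaks, while H9-O1 forms and O9-H9 breaks.

Now replace one hydrogen on C6 with a methyl group, and the partner becomes `C[CH:6]=[O:1]`. The alcohol stays as it is. The new group sits directly on C6, an atom that takes on a new bond.

What would you expect from the structures alone? The forecaster reasoned that the methyl group would push electron density into C6 and make that carbon less eager to take on a hydride. It argued that the methyl group would stabilize the carbonyl reactant itself. The forecaster expected the exchange to release more energy in the hydrogen member, and it thought that such a step would carry a lower barrier. The forecaster concluded that the hydrogen member would have the lower barrier, and it guessed a definite size for the gap.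

Unless something else is named, an energy here is an electronic energy at ωB97M-V/def2-TZVP on geometries from B3LYP-D3(BJ)/def2-SVP in the gas phase, and a barrier is counted from the separated molecules. For the order of the two members, the blind forecast that the hydrogen member would have the lower barrier holds: the barrier in electronic energy above the separated molecules at ωB97M-V/def2-TZVP//B3LYP-D3(BJ)/def2-SVP in the gas phase for the hydrogen member, 24.4 kcal/mol, is lower than that for the methyl member, 26.7 kcal/mol. The blind forecast of 3.0 kcal/mol for the gap by which the hydrogen member would lie below the other, both barriers taken in electronic energy above the separated molecules at ωB97M-V/def2-TZVP//B3LYP-D3(BJ)/def2-SVP in the gas phase, came out 0.7 kcal/mol too large, which counts as a hit. Put the two computed barriers side by side and the barrier in electronic energy above the separated molecules at ωB97M-V/def2-TZVP//B3LYP-D3(BJ)/def2-SVP in the gas phase of the methyl member lies 2.3 kcal/mol above that of the hydrogen member.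

Let us go to the transition states, and you need one convention for them: the bond orders are of Wiberg's kind, in the IAO basis and the charges are IAO charges, at B3LYP-D3(BJ)/def2-SVP. Begin at C6, with the carbon-hydrogen pair in the hydrogen member: H4-C4 and H4-C6 are about equally far along at the transition state of the hydrogen member. What about the oxygen-hydrogen pair? In the calculation, at the transition state of the hydrogen member, H9-O1 and O9-H9 are about equally far along. And the methyl member? There, H4-C6, H9-O1, H4-C4 and O9-H9 are about equally far along at the transition state of the methyl member. Now compare the members directly: the two members are about the same in the share of its change in bond order that H4-C6 has made, the share of its change in bond order that H9-O1 has made, the share of its change in bond order that H4-C4 has made, the share of its change in bond order that O9-H9 has made, the charge on H4, the charge on C4, the charge on O9, the charge on H9 and the charge on O1, all at the transition state. On the position along the path, the transition state is central in both members.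

Where does the calculation set the two apart? Look at the atom that carries the new group, where the charge on C6 at the transition state of the hydrogen member, 0.01 e, is more negative than that at the transition state of the methyl member, 0.15 e. And where does each step end? Here the reaction energy in electronic energy between the separate, relaxed molecules of the two sides at ωB97M-V/def2-TZVP//B3LYP-D3(BJ)/def2-SVP in the gas phase for the methyl member, -1.9 kcal/mol, is higher than that for the hydrogen member, -7.7 kcal/mol. What about the level that gave the geometries? At that level, the barrier in electronic energy above the separated molecules at B3LYP-D3(BJ)/def2-SVP in the gas phase for the hydrogen member, 15.1 kcal/mol, is lower than that for the methyl member, 17.4 kcal/mol.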